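In the step drawn as `C[B:7](C)[O:2][C:3](CC#N)=[CH2:1].C[CH:5]=[O:6]>>C[B:7](C)[O:6][C@@H:5](C)[CH2:1][C:3](CC#N)=[O:2]`, C1-C5 forms, B7-O6 forms and O2-B7 breaks. The step drawn here, read from left to right, is an aldol addition of a boron enolate to an aldehyde over a ring of six in which boron passes from the enolate's oxygen to the aldehyde's. The left side holds two molecules. The enolate `[CH2:1]=[C:3](CC#N)[O:2][B:7](C)C` carries a dimethylboryl group on O2, and O2 stands on C3, which is joined by a double bond to the terminal methylene carbon C1. A cyanomethyl group is the third substituent on C3. The aldehyde `C[CH:5]=[O:6]` is acetaldehyde, with C5 as its carbonyl carbon and O6 as its carbonyl oxygen; a methyl group and one hydrogen sit on C5. The right side holds one molecule, `C[B:7](C)[O:6][C@@H:5](C)[CH2:1][C:3](=[O:2])CC#N`, a ketone with its carbonyl group at C3 and a boron-bearing oxygen on C5. C1-C5 joins the methylene end of the enolate to the aldehyde's carbon. The boron, with its two methyl groups, stands on the former aldehyde oxygen in the product. C3-O2 rises to a double bond. C1-C3 drops to a single bond, and O6-C5 drops to a single bond. In the product, C5 bears four different substituents and is drawn as a stereocentre of one defined configuration. Everything here is at B3LYP-D3(BJ)/def2-SVP in the gas phase, the geometries and harmonic frequencies too; each reaction energy is the difference between the separate, relaxed molecules of the two sides: what the product side has, less what the reactant side has; in this class two molecules become one. This step's reaction energy: -31.1 kcal/mol in electronic energy, -26.9 kcal/mol with zero-point energy; the correction is +4.2 kcal/mol. The correction is a change in zero-point energy, the energy that every vibration keeps even at absolute zero: two molecules end as one, so free motion has turned into further vibrations, and the product side holds more zero-point energy. For the 22,029 computed steps of whatever class in which two molecules become one, the largest with 28 non-hydrogen atoms, +4.5 kcal/mol is the median correction, and from +3.4 kcal/mol to +5.6 kcal/mol lie four in five; for a step whose class is not counted, that gives: electronic reaction energy plus 4.5 kcal/mol, margin 1.1 kcal/mol. That margin comes from the classes counted, most of them cycloadditions, and holds less often outside them. +4.2 kcal/mol is the median correction of 54 counted steps of this one class; four in five of them lie from +3.5 kcal/mol to +4.8 kcal/mol; this step lies inside that range. The finer rule puts the reaction energy with zero-point energy of a further step of the class at its electronic reaction energy plus 4.2 kcal/mol, margin 0.7 kcal/mol, as far as that range reaches from the median; a margin here is on the correction alone, not on the reaction energy's own accuracy. On this step, by the count of molecules alone, -31.1 kcal/mol plus 4.5 kcal/mol gives -26.6 kcal/mol, 0.3 kcal/mol from the computed -26.9 kcal/mol: inside the count's margin of 1.1 kcal/mol. With the class's median, -31.1 kcal/mol plus 4.2 kcal/mol, the estimate for this step, -26.9 kcal/mol, meets the computed value to the tenth; of the two the class's rule lands nearer.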